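Bonds to make and break in `C[C:1](=[CH2:4])/[CH:6]=[CH:10]\[CH:8]=[CH:2]/[C:11](C1OCCO1)=[CH2:7]>>C/[C:1]1=[CH:6]/[CH:10]=[CH:8]\[CH:2]=[C:11](\C2OCCO2)[CH2:7][CH2:4]1`: C4-C7 is the one bond to make, and the drawing marks none as broken outright. What remains is a reshuffling of the double bonds along the chain. C4-C1 drops to a single bond, and C11-C7 drops to a single bond. C6-C10 and C8-C2 each drop to a single bond as well. C1-C6, C10-C8 and C2-C11 each rise to a double bond. Reading the reactant from end to end, the chain runs C4, C1, C6, C10, C8, C2, C11, C7, with methylene ends at C4 and C7. C1 carries the methyl group, and C11 carries the five-membered ring with its two oxygens. The product is drawn as a ring of eight carbons with those same two groups as substituents. As drawn, from left to right, this step is an 8 pi electrocyclic ring closure of an octatetraene. The barrier is counted from the lowest conformer of the tetraene; the reactant end of the computed path is a coiled form of the chain that lies above that conformer, so a height counted from that end is smaller and is not the barrier of the reaction.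

The saddle point and the minima on both sides were optimised at B3LYP-D3(BJ)/def2-SVP in gas phase, and each other level below is a single point on those structures. Open questions for later me: how high is the saddle point above the tetraene, what reaction energy goes with the ring closure, and how far does each number differ from one level to the next?

Convention for these notes: unless the sentence names something else, read every energy as electronic energy at B3LYP-D3(BJ)/def2-SVP in the gas phase and every barrier as measured from the reactant at its lowest located minimum. Starting from the level of the optimisation, the ring closure comes with a barrier of 7.4 kcal/mol in electronic energy above the reactant at its lowest located minimum at B3LYP-D3(BJ)/def2-SVP in the gas phase. Going through to the eight-membered ring, the calculation arrives at a -19.1 kcal/mol reaction energy in electronic energy between the reactant and the product, each at its lowest located minimum at B3LYP-D3(BJ)/def2-SVP in the gas phase.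

Now another basis set on the same structures. Here the ring closure comes with a barrier of 7.1 kcal/mol in electronic energy above the reactant at its lowest located minimum at B3LYP-D3(BJ)/6-31G(d)//B3LYP-D3(BJ)/def2-SVP in the gas phase. The end points give a -19.0 kcal/mol reaction energy in electronic energy between the reactant and the product, each at its lowest located minimum at B3LYP-D3(BJ)/6-31G(d)//B3LYP-D3(BJ)/def2-SVP in the gas phase. In electronic energy in the gas phase, the change from B3LYP-D3(BJ)/def2-SVP to B3LYP-D3(BJ)/6-31G(d)//B3LYP-D3(BJ)/def2-SVP moves the barrier, counted from the reactant at its lowest located minimum, by 0.3 kcal/mol: the two values count as about the same.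

Then the third basis set, again on the same structures. The saddle point now stands for a barrier of 8.3 kcal/mol in electronic energy above the reactant at its lowest located minimum at B3LYP-D3(BJ)/def2-TZVP//B3LYP-D3(BJ)/def2-SVP in the gas phase. For the end points, the single points give a -15.8 kcal/mol reaction energy in electronic energy between the reactant and the product, each at its lowest located minimum at B3LYP-D3(BJ)/def2-TZVP//B3LYP-D3(BJ)/def2-SVP in the gas phase. In electronic energy in the gas phase, the change from B3LYP-D3(BJ)/def2-SVP to B3LYP-D3(BJ)/def2-TZVP//B3LYP-D3(BJ)/def2-SVP moves the barrier, counted from the reactant at its lowest located minimum, by 0.9 kcal/mol: the two values count as about the same.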